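The question is which bonds change in `N(C(c1ccc(-[c:4]2[n:7][n:2][c:6](C)[n:10][n:9]2)cc1)=O)c1nc(nn1/C(S)=N/C)-c1ccc(-c2ccccc2)cc1.[CH:8]1CC[CH:5]=1>>[N:2]1=[N:7][C@:4]2(c3ccc(C(Nc4nc(-c5ccc(-c6ccccc6)cc5)nn4/C(=N/C)S)=O)cc3)[C@@H:5]3CC[C@@H:8]3[C@@:6]1(C)[N:10]=[N:9]2` and how high the barrier of this step stands. On the substrate, C4 bears a benzene ring that carries the amide group, and C6 bears a methyl group. C4 is bonded to N9 and N7, and C6 is bonded to N10 and N2. C5 and C8 are the doubly bonded carbons of the cyclobutene, each bearing one hydrogen and joined to a methylene group. In the product, C4-C5 and C6-C8 are new bonds, and C5-C8 drops to a single bond. N9-N10 and N2-N7 rise to double bonds, and C4-N9, C4-N7, N10-C6 and C6-N2 drop to single bonds.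

Read left to right, the step is a cycloaddition of an alkene to a tetrazine, as far as the bicycle that still holds nitrogen.

The forecaster was shown the drawings, the changing bonds, the method and the questions, but no number. The forecaster reasoned that the low-lying acceptor orbital of the tetrazine had large coefficients on C4 and C6, so the donor orbital of the alkene should overlap well there. The forecaster judged that cyclobutene should react more easily than a plain acyclic alkene. It thought the locked alkene carbons would need little distortion. It reasoned that the distant triazole and biphenyl parts should matter little. The forecaster argued that any difference between the new bonds would come from the tetrazine. It reasoned that pyramidalising C4 would cost some of its conjugation with the ring. It thought C6 would have no such conjugation to lose. The forecaster expected C6-C8 to be slightly shorter than C4-C5 in the transition state. Energies and structures are those of OrbMol v2, a neural network potential. The potential imitates ωB97M-V with def2-TZVPD. Energies and geometries both carry a correction from a small network trained on related steps at the potential's target DFT level.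

Of the forming bonds, C4-C5 at the saddle, 2.18 Å, is longer than C6-C8, 2.12 Å. Beside these stand C4-C5 at 1.55 Å at the product end of the path and C6-C8 at 1.54 Å at the product end. The blind forecast of 2.27 Å for C4-C5 at the saddle turned out 0.09 Å too long. The guess of 2.20 Å for C6-C8 lay 0.08 Å too long.

How far have the bonds changed at the transition state? GFN2-xTB provided the Wiberg bond orders and the charges. The forming bonds carry a C4-C5 bond order of 0.27 in the transition structure and a C6-C8 bond order of 0.31. The alkene bond shows a C5-C8 bond order of 1.53. The two nitrogen-nitrogen bonds of the ring show an N9-N10 bond order of 1.54 and an N2-N7 bond order of 1.53. The ring bonds at C4 show a C4-N9 bond order of 1.23 and a C4-N7 bond order of 1.24. Those at C6 show an N10-C6 bond order of 1.23 and a C6-N2 bond order of 1.23. Which partner gives up charge? The cyclobutene has given up electron density at the transition state, and the substrate has taken up electron density at the saddle point.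

Now the energy.

The measure is gas-phase electronic energy, from the isolated molecules.

This step has an 8.6 kcal/mol barrier. The blind forecast of 9.0 kcal/mol for the barrier proved 0.4 kcal/mol too high. On the product side stands an energy change of -29.5 kcal/mol between the isolated, relaxed molecules of the two sides. A single initial conformer lies behind the barrier.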